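`n1c([nH]c2[n:9]cc(c(c21)C)-c1cccs1)CCc1ccc(F)cc1.c1c(ccc([CH2:5][Br:3])c1)F`

N9-C5 and C5-Br3 are the two bonds on our board today, and we draw them in place with the substrate and the fluorobenzyl bromide: `n1c([nH]c2[n:9]cc(c(c21)C)-c1cccs1)CCc1ccc(F)cc1.c1c(ccc([CH2:5][Br:3])c1)F>>c1cc(CCc2[nH]c3[n+:9]([CH2:5]c4ccc(cc4)F)cc(c(C)c3n2)-c2cccs2)ccc1F.[Br-:3]`. N9-C5 forms, and C5-Br3 breaks. The step is a halide displacement at carbon by a pyridine-type ring nitrogen. In the product N9 carries a formal positive charge, C5 is bonded to N9 and to its fluorophenyl ring, and the bromine stands apart as bromide.

Now, when one of us says "the barrier" of this step, what do we mean? How high is the saddle point in one kind of energy, and how high in another? And from which zero do we count it?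

At the top of the board we write the setting: gas-phase electronic energy, with barriers measured from the isolated molecules, unless noted. Structures and energies are those of OrbMol v2, which is a neural network potential. With that in place, the step has a barrier that comes to 18.5 kcal/mol above the separate molecules, in electronic energy. The path was followed from one initial conformer.

Let us leave the bare electronic energy and turn to free energy. The treatment of low modes after Grimme gives each vibration an entropy between that of a harmonic oscillator and that of a free rotor, the softer the vibration, the closer to the rotor, while zero-point energy and enthalpy stay harmonic. In free energy the step shows a barrier that comes to 34.3 kcal/mol above the isolated molecules, in free energy (298 K and 1 atm, low modes after Grimme). Beside the two numbers we note that on the scale of free energy, the barrier from the isolated molecules stands 15.8 kcal/mol above its value in electronic energy.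

Now the other question: where does the count begin? Two partners give us two zeros, and so far we have used one of them. On the second zero this step has a barrier that comes to 31.0 kcal/mol above the two partners' complex, in electronic energy. Between the two zeros we write down that from the complex of both partners the electronic barrier is 12.5 kcal/mol higher than from the separated molecules. And in free energy, on that second zero, the step has a barrier that comes to 31.0 kcal/mol above the partners' complex, in free energy. The potential approximates ωB97M-V in def2-TZVPD.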